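The groups at the reacting atoms can be read straight from the drawing: a chlorine atom on one carbon and a phenoxy group on the carbon next to it, in `c1ccc(O[CH2:5][C:2][Cl:8])cc1>>c1ccc(O/[CH:5]=[CH:2]\[Cl:8])cc1`.

As drawn, from left to right, this step is a 1,2-shift of hydrogen in a singlet carbene.

Neither structure carries a formal charge. In the reactant, C2 is the carbene centre: it is bonded to two atoms alone, Cl8 and C5, and carries no hydrogen. C5 has four bonds, to C2, to the ether oxygen and to two hydrogens, of which H5 is the one that moves. The ether oxygen links C5 to a six-membered benzene ring. Neither that ring nor the bond from the oxygen to the ring is touched in the drawing, and the reacting atoms are confined to the two-carbon chain and H5.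

Three changes are drawn. The H5-C5 bond breaks. The H5-C2 bond forms, joining the same hydrogen to the carbene centre. The C5-C2 bond rises to a double bond. Cl8-C2 is drawn as a single bond on both sides, and the unnamed hydrogen and the ether oxygen remain on C5.

What is new in the product is the C5-C2 double bond and the H5-C2 bond: C5 now bears the oxygen and one hydrogen, C2 bears the chlorine and the former H5, and the drawing places the chlorine and the oxygen cis across the double bond. Reactant and product are isomers.

Counted from the reactant at its lowest located minimum: electronic energies, gas phase, geometries from B3LYP-D3(BJ)/def2-SVP throughout. -0.2 kcal/mol: by so much this step's barrier moves from B3LYP-D3(BJ)/def2-SVP, 7.7 kcal/mol, to B3LYP-D3(BJ)/def2-TZVP, 7.5 kcal/mol. The 117 steps of its class computed alike show +1.0 kcal/mol in the median for that change, eight of ten between +0.3 kcal/mol and +1.8 kcal/mol: this step lies under the lower end of that span. The barrier at B3LYP-D3(BJ)/def2-SVP with the class's median added came within 0.8 kcal/mol of the barrier at B3LYP-D3(BJ)/def2-TZVP in eight of ten or more of these steps: allow for as much on a next step of the class. For this step the sum is 8.7 kcal/mol and the barrier at B3LYP-D3(BJ)/def2-TZVP 7.5 kcal/mol: 1.2 kcal/mol apart, outside the allowance; without the median added the miss is 0.2 kcal/mol; this step is itself among the 117 steps counted.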